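Let us begin with what the two paths share. Both start from `C#[C:5][CH:7](N)[C-:6]=[NH2+:3]`, and both end at `C#C/C(N)=C/N`. Look at the starting structure with me. There is a carbon, C6, drawn with a negative formal charge and a double bond to N3, which carries the positive formal charge. Next to C6 sits C7, a carbon holding four different things: an amino group, an ethynyl group, a hydrogen atom and C6 itself. In the product the formal charges are gone, N3-C6 drops to a single bond, and C7-C6 rises to a double bond. That much is common to both paths.

Where is the fork, then? Something has to move from C7 over to its neighbour C6, and C7 offers two candidates. On path 1, written `C#C[CH:7](N)[C-:6]=[NH2+:3]>>C#C/[C:7](N)=[CH:6]/[NH2:3]`, the hydrogen H7 moves: C7-H7 breaks and C6-H7 forms. On path 2, written `C#[C:5][CH:7](N)[C-:6]=[NH2+:3]>>C#[C:5]/[C:6]([NH2:3])=[CH:7]/N`, the ethynyl group moves through its carbon C5: C7-C5 breaks and C6-C5 forms. In each case the migrating atom and the two carbons make a three-membered ring at the transition state, with N3 outside that ring. You may notice that the two products are drawn alike although the atoms have been dealt out differently: on path 1 the ethynyl group stays on C7, on path 2 it ends up on C6 beside N3.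

What is open? How is the migrating atom placed between the two carbons at each saddle point? How far have the changing bonds come? And how high is each barrier?

Take path 1. The optimised saddle point shows 1.35 Å for C6-H7 and 1.33 Å for C7-H7 at the transition state of path 1. How do these two distances stand to each other? In the calculation, C6-H7 at the transition state of path 1, 1.35 Å, and C7-H7, 1.33 Å, are about the same. Before we speak of progress you need one convention: bond orders are Wiberg bond orders in the IAO basis, at B3LYP-D3(BJ)/def2-SVP. On that scale C6-H7 stands at 43% of its change in bond order at the transition state of path 1, and C7-H7 stands at 50% of its change in bond order.

Now path 2, where a carbon atom bridges. Its saddle point has 1.66 Å for C6-C5 and 1.61 Å for C7-C5 at the transition state of path 2. Which distance is the shorter one? Here C7-C5 at the transition state of path 2, 1.61 Å, is shorter than C6-C5, 1.66 Å. And the bond orders? For the new bond, C6-C5 stands at 57% of its change in bond order at the transition state of path 2, while for the old one C7-C5 stands at 33% of its change in bond order. Put as a sequence, at the transition state of path 2, C6-C5 is further along than C7-C5.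

Where along the way do the two saddle points lie? According to the computed paths, the transition state is central in both paths.

Now you are ready for energies, and these need a convention too: barriers are counted from the minimum at the reactant end of the path; unless something else is named they are given in electronic energy, in the gas phase, at ωB97M-V/def2-TZVP//B3LYP-D3(BJ)/def2-SVP. Does the overall energy change tell the two paths apart? As the end points suggest, the reaction energy in electronic energy between the minima at the two ends of the path at ωB97M-V/def2-TZVP//B3LYP-D3(BJ)/def2-SVP in the gas phase on path 1, -37.0 kcal/mol, and that on path 2, -37.0 kcal/mol, are about the same.

That leaves the barriers, counted from the common starting minimum. The calculation finds that from path 1 to path 2 the barrier in electronic energy above the minimum at the reactant end of the path at ωB97M-V/def2-TZVP//B3LYP-D3(BJ)/def2-SVP in the gas phase goes up by 5.3 kcal/mol, from 24.9 kcal/mol to 30.2 kcal/mol. And the verdict, which I leave to the computed barriers: path 1 is favoured over path 2, of the paths computed.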